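On seeing the two structures, the forecaster reasoned that the trifluoromethyl group would make the enone strongly electron-poor. The step in question is `C[C:6](=[O:8])/[CH:7]=[CH:3]/C(F)(F)F.C1C[CH:5]=[CH:1]C1>>C[C:6]1=[CH:7][C@H:3](C(F)(F)F)[C@@H:5]2CCC[C@@H:1]2[O:8]1`.

The step drawn here, read from left to right, is a hetero-Diels-Alder reaction of a heterodiene with an alkene. Partner A is `C[C:6](=[O:8])/[CH:7]=[CH:3]/C(F)(F)F`, which bears C3, C6, C7 and O8, and partner B is `[CH:1]1=[CH:5]CCC1`, which bears C1 and C5.

The drawings alone settle a good deal. In partner A, C6 carries a methyl group and the carbonyl oxygen O8, C7 links C6 to C3, and C3 carries the trifluoromethyl group. In partner B, C5 and C1 are the two alkene carbons of a five-membered ring. Two bonds form, C3-C5 and O8-C1. In the same step C6-O8, C3-C7 and C5-C1 each drop to a single bond, and C7-C6 rises to a double bond. The product as drawn therefore has a six-membered ring containing O8, fused to the five-membered carbon ring through C5 and C1.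

The forecaster reasoned that an alkene carbon of partner B would attack C3 as a nucleophile, because the trifluoromethyl group should boost the electrophilicity of that carbon. It expected C3-C5 to be fairly short at the transition state, and the forecaster reasoned that O8-C1 should remain considerably longer. The forecaster thought that the oxygen end would close only as partial positive charge developed on C1. From these two distances a view of the transition state should emerge. The forecaster reasoned that one bond would be well advanced and the other barely begun. The forecaster assumed that the complex of the partners would be weakly bound. It concluded that the transition state should be early.

The height of the barrier was a separate question. The forecaster reasoned that cyclopentene would bring no heteroatom donor to accelerate the step. The forecaster argued that the enone would have to adopt its less favorable conformation for cyclization. The forecaster inferred its barrier from those points, to be counted from the complex of the partners.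

The calculation can now be taken item by item, beginning with the geometry. The optimised transition state is endo, and its reacting atoms form a ring of six atoms. This saddle point has a single imaginary frequency of 491i cm-1. The path runs in one stage. Within the imaginary mode, C3-C5 makes up 67% of the stretching of the two forming bonds in the imaginary mode, and O8-C1 makes up 33% of the stretching of the two forming bonds in the imaginary mode.

Of the two new contacts, the carbon-carbon one comes out as C3-C5 measuring 2.07 Å at the transition state. The forecast of 2.12 Å for C3-C5 proved 0.05 Å too long, which counts as a hit. The bond is complete in the product, with C3-C5 measuring 1.53 Å at the product end of the path. The carbon-oxygen contact is computed as O8-C1 measuring 2.17 Å at the transition state. The forecast of 2.65 Å for O8-C1 proved 0.48 Å too long. The product has O8-C1 measuring 1.43 Å at the product end of the path.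

Distances are one measure of the saddle point, and bond orders are another. Charges are IAO charges and bond orders are Wiberg bond orders in the IAO basis, at B3LYP-D3(BJ)/def2-SVP. On that scale the structure has C3-C5 with a bond order of 0.45 at the transition state, along with O8-C1 with a bond order of 0.28. Within partner A the optimised geometry shows C7-C6 with a bond order of 1.31, C3-C7 with a bond order of 1.39 and C6-O8 with a bond order of 1.51. The alkene bond of partner B stands as C5-C1 with a bond order of 1.42. C3-C5 has made 46% of its change in bond order, and O8-C1 has made 31% of its change in bond order. On average the two forming bonds stand at 38% of their change in bond order. The two bonds have a synchronicity of 0.80 at the transition state. The blind forecast that the transition state would be early holds: the transition state is early.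

The partners can also be compared through their orbitals and their charge. Among the frontier orbitals, the gap from the HOMO of partner A to the LUMO of partner B at B3LYP-D3(BJ)/def2-SVP, 8.0 eV, is larger than the gap from the HOMO of partner B to the LUMO of partner A at B3LYP-D3(BJ)/def2-SVP, 4.2 eV. Partner B has given up 0.22 e of charge at the transition state, and partner A has taken up 0.22 e of charge at the transition state.

The energies come next, and the setting, unless another is named: enthalpy, ωB97M-V/def2-TZVP//B3LYP-D3(BJ)/def2-SVP, the gas phase, with a barrier measured from the complex of the two partners. The cost of bringing each partner to its shape at the saddle point is given by one comparison: the electronic distortion energy of partner B at B3LYP-D3(BJ)/def2-SVP in the gas phase, 10.5 kcal/mol, is smaller than that of partner A, 19.2 kcal/mol. Opposite these two costs stands an electronic interaction energy of -16.0 kcal/mol between the two distorted partners at the transition state at B3LYP-D3(BJ)/def2-SVP in the gas phase. Turning to the medium, at B3LYP-D3(BJ)/def2-SVP, in electronic energy, the SMD (solvation model based on density) continuum model of acetonitrile in place of the gas phase raises the barrier, counted from the separated molecules, by 2.5 kcal/mol. The whole path, from one end to the other, has a reaction energy that comes to -28.0 kcal/mol in enthalpy between the minima at the two ends of the path at ωB97M-V/def2-TZVP//B3LYP-D3(BJ)/def2-SVP in the gas phase.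

The height of the barrier is the remaining question. The barrier in enthalpy above the complex of the two partners in the gas phase, always with the saddle point and the minima on both sides as optimised at B3LYP-D3(BJ)/def2-SVP, comes to 20.0 kcal/mol at B3LYP-D3(BJ)/def2-SVP, 23.0 kcal/mol at B3LYP-D3(BJ)/def2-TZVP, 23.1 kcal/mol at M06-2X/6-31G(d), 25.7 kcal/mol at M06-2X/def2-TZVP and 26.2 kcal/mol at ωB97M-V/def2-TZVP. The blind forecast of 23.5 kcal/mol for the barrier in enthalpy above the complex of the two partners at ωB97M-V/def2-TZVP//B3LYP-D3(BJ)/def2-SVP in the gas phase proved 2.7 kcal/mol too low.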